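The bonds to make and to break come straight off the drawing: `C1C[C:3](=[CH2:2])[C:1]1=[CH2:4].c1coc([C:5](c2ccco2)=[S:8])c1>>c1coc([C:5]2(c3ccco3)[CH2:4][C:1]3=[C:3](CC3)[CH2:2][S:8]2)c1`. Two bonds form, C4-C5 and C2-S8. C5-S8 drops to a single bond, C4-C1 and C3-C2 each drop to a single bond, and C1-C3 rises to a double bond. Put as a chemist reads it, the two methylene ends of the diene `[CH2:4]=[C:1]1CC[C:3]1=[CH2:2]`, C4 and C2, end up on the carbon C5 and the sulfur S8 of `[S:8]=[C:5](c1ccco1)c1ccco1`. The product holds a new six-membered ring with sulfur in it, fused to the old four-membered ring. C5 still carries both furan rings.

As drawn, from left to right, this step is a hetero-Diels-Alder reaction of a diene with a thiocarbonyl compound.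

How high is the barrier to this step? Is the figure to plan around the bare electronic one, or something further along the chain of corrections? Each kind of energy below belongs to the same saddle point, and I take them one at a time, starting from the bare electronic energy.

The level is ωB97M-V/def2-TZVP//B3LYP-D3(BJ)/def2-SVP in the gas phase, the energies are given in electronic energy and a barrier is counted from the separated molecules, unless something else is named. For this step the calculation gives a barrier of 12.2 kcal/mol at ωB97M-V/def2-TZVP//B3LYP-D3(BJ)/def2-SVP in the gas phase, in electronic energy, above the separated molecules.

Zero-point energy is the vibrational energy that every molecule keeps even at absolute zero. What happens once that term goes in? With it included, the calculation has a barrier of 13.1 kcal/mol at ωB97M-V/def2-TZVP//B3LYP-D3(BJ)/def2-SVP in the gas phase, in electronic energy with zero-point energy, above the separated molecules. At B3LYP-D3(BJ)/def2-SVP in the gas phase, electronic energy with zero-point energy in place of electronic energy moves the barrier, counted from the separated molecules, by 0.9 kcal/mol: the two values count as about the same.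

Enthalpy is the next term, and here the step shows a barrier of 12.6 kcal/mol at ωB97M-V/def2-TZVP//B3LYP-D3(BJ)/def2-SVP in the gas phase, in enthalpy, above the separated molecules. At B3LYP-D3(BJ)/def2-SVP in the gas phase, enthalpy in place of electronic energy moves the barrier, counted from the separated molecules, by 0.4 kcal/mol: the two values count as about the same.

What becomes of the barrier when free energy comes in? The harmonic treatment brings a barrier of 26.4 kcal/mol at ωB97M-V/def2-TZVP//B3LYP-D3(BJ)/def2-SVP in the gas phase, in free energy (harmonic, 1 atm), above the separated molecules. At B3LYP-D3(BJ)/def2-SVP in the gas phase, free energy (harmonic, 1 atm) in place of electronic energy raises the barrier, counted from the separated molecules, by 14.2 kcal/mol.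

The soft vibrations are the next thing to look at. Handling the low modes after Grimme yields a barrier of 27.0 kcal/mol at ωB97M-V/def2-TZVP//B3LYP-D3(BJ)/def2-SVP in the gas phase, in free energy (low modes after Grimme, 1 atm), above the separated molecules. At B3LYP-D3(BJ)/def2-SVP in the gas phase, free energy (low modes after Grimme, 1 atm) in place of electronic energy raises the barrier, counted from the separated molecules, by 14.8 kcal/mol.

One choice is left, the standard state, and a chemist who thinks in concentrations will ask about it. For the harmonic free energy, the other standard state brings a barrier of 24.5 kcal/mol at ωB97M-V/def2-TZVP//B3LYP-D3(BJ)/def2-SVP in the gas phase, in free energy (harmonic, 1 M), above the separated molecules. At B3LYP-D3(BJ)/def2-SVP in the gas phase, free energy (harmonic, 1 M) in place of electronic energy raises the barrier, counted from the separated molecules, by 12.3 kcal/mol. For the Grimme treatment, it brings a barrier of 25.1 kcal/mol at ωB97M-V/def2-TZVP//B3LYP-D3(BJ)/def2-SVP in the gas phase, in free energy (low modes after Grimme, 1 M), above the separated molecules. At B3LYP-D3(BJ)/def2-SVP in the gas phase, free energy (low modes after Grimme, 1 M) in place of electronic energy raises the barrier, counted from the separated molecules, by 12.9 kcal/mol.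

Where does the step lead, once the ring with C4-C5 and C2-S8 has closed? The step has a -19.2 kcal/mol reaction energy at B3LYP-D3(BJ)/def2-SVP in the gas phase, in electronic energy, between the minima at the two ends of the path. It also has a -29.5 kcal/mol reaction energy at ωB97M-V/def2-TZVP//B3LYP-D3(BJ)/def2-SVP in the gas phase, in electronic energy, between the minima at the two ends of the path.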